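The bonds to be made and broken are read off the drawn reaction, `n1n([c:9]c(N(C[CH:2]=[CH2:1])C(c2ccc(F)cc2F)=O)c1Oc1cccc(c1)C(F)(F)F)C>>C1[CH:2][CH2:1][c:9]2c(c(Oc3cccc(c3)C(F)(F)F)nn2C)N1C(c1ccc(F)cc1F)=O`. C1-C9 forms, C1-C2 becomes a single bond, and no bond breaks as drawn. As drawn, the step is a six-membered ring closure by an aryl radical on an allyl group. C9 is the pyrazole ring carbon that bears the unpaired electron in the reactant; its neighbours in that ring are the nitrogen carrying the methyl group and the carbon carrying the amide nitrogen. The amide nitrogen also holds a difluorobenzoyl group and the allyl chain, whose terminal methylene carbon is C1 and whose inner methine carbon is C2. The aryloxy group with its trifluoromethyl substituent stands on the next ring carbon along. In the product, C2 bears the unpaired electron, between C1 and the methylene group on the amide nitrogen. How far apart are C1 and C9 at the transition state? How much has the alkene bond stretched there? What energy does it cost to reach that geometry, and where does the step finish? The calculation yields C1-C9 of length 2.35 Å at the saddle and C1-C9 measuring 1.49 Å at the path's product end. The alkene carbons show C1-C2 of length 1.32 Å in the path's first minimum, C1-C2 measuring 1.35 Å in the transition structure and C1-C2 measuring 1.50 Å at the product end of the path. Both energies and geometries stem from OrbMol v2, which is a neural network potential. Values are gas-phase free energy (298 K and 1 atm, low modes after Grimme), measured from the path's first minimum. This step has a barrier of 3.1 kcal/mol. It finishes with a reaction energy that comes to -42.1 kcal/mol from one end of the path to the other. The barrier rests on one starting conformer. The potential stands in for ωB97M-V in def2-TZVPD.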